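The bonds to make and break are read from `C/[C:2](c1cccc(F)c1)=[S+:6]\[O-:4].FC(F)(F)[C:9]#[CH:8]>>C[C@:2]1(c2cccc(F)c2)[S:6][O:4][CH:8]=[C:9]1C(F)(F)F`: C2-C9 and O4-C8 are new, and no bond is lost outright. The step drawn here, read from left to right, is a 1,3-dipolar cycloaddition of a sulfine (a thiocarbonyl oxide) to an alkyne.

What is the molecule on the left? The sulfine has C2 double-bonded to S6, and S6 singly bonded to O4. S6 carries a formal positive charge and O4 a formal negative charge. C2 bears a methyl group and a phenyl ring with a fluorine meta to C2. The three atoms C2, S6 and O4 form the chain that reacts, and its two ends are C2 and O4.

What does the alkyne offer? It has two carbons that react, joined by the triple bond C9-C8. C9 bears the trifluoromethyl group, and C8 bears a hydrogen.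

Which carbon of the alkyne takes which end of the chain? As drawn, C2 bonds to C9, the carbon with the trifluoromethyl group, and O4 bonds to C8, the carbon with the hydrogen. At the saddle point the reacting atoms C2, S6, O4, C8 and C9 form a ring of five atoms.

What becomes of the bonds already present? C2-S6 drops to a single bond. C9-C8 drops to a double bond. S6 and O4 are joined by a single line on both sides of the drawing, so the drawn structures show no change there.

What is new in the product? It is a neutral five-membered ring, closed by C2-C9 and O4-C8, and neither S6 nor O4 carries a formal charge. C2 now bears four different groups and is drawn with one defined configuration.

Counted from the separated molecules; in this class two molecules meet at the saddle point; all at B3LYP-D3(BJ)/def2-SVP in the gas phase, the geometries and harmonic frequencies too.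

Zero-point energy is what a molecule's vibrations keep at absolute zero; a barrier takes in its change from starting point to saddle point.

In electronic energy 6.8 kcal/mol, with zero-point energy 8.0 kcal/mol: this reaction's correction comes to +1.2 kcal/mol.

Over 615 counted reactions of the class: a median of +1.0 kcal/mol, +0.7 kcal/mol to +1.3 kcal/mol for four in five.

What to try on a further reaction of the class: add 1.0 kcal/mol, allow a margin of 0.3 kcal/mol; at least four cases in five stayed inside that.

This reaction's own sum, 7.8 kcal/mol, misses the computed 8.0 kcal/mol by 0.2 kcal/mol: inside the margin.

How often such an estimate holds was counted on some computed cases of the class; for further cases it may hold less often.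

A basis as small as def2-SVP describes oxidised sulfur poorly. This step's electronic barrier is better taken from ωB97M-V/def2-TZVP, which on the same geometries gives 17.5 kcal/mol.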